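`O=c1o[cH:5][cH:1][c:3](C(F)(F)F)[cH:2]1.FC(F)(F)[C:6]#[CH:4]>>O=C1O[C@H:5]2[CH:1]=[C:3](C(F)(F)F)[C@@H:2]1[CH:4]=[C:6]2C(F)(F)F`

`O=c1o[cH:5][cH:1][c:3](C(F)(F)F)[cH:2]1.CS[C:6]#[CH:4]>>CS[C:6]1=[CH:4][C@H:2]2C(=O)O[C@@H:5]1[CH:1]=[C:3]2C(F)(F)F`

One class holds both reactions shown: taken from left to right as drawn, either one is a Diels-Alder reaction of a 2-pyrone with an alkyne.

The trifluoromethyl member carries a trifluoromethyl group on C6 of the alkyne, the methylthio member a methylthio group on that carbon, and that is the single change between them. On the left-hand side of each reaction stand two molecules. One is the same pyrone in both: a six-membered ring in which the ring oxygen lies between the carbonyl carbon and C5, and the ring runs on through C1 to C3, which bears a trifluoromethyl group of its own, and on to C2, bonded to the carbonyl carbon. The other is a terminal alkyne with a hydrogen on C4 and the varied group on C6. On the right-hand side stands one molecule, a bicycle: a six-membered all-carbon ring with the ester group bridging across it. It has two bonds that the left-hand side lacks, C2-C4 and C5-C6, both new single bonds between carbons. No bond breaks outright as drawn. C2-C3 drops to a single bond, C1-C5 drops to a single bond, and C3-C1 rises to a double bond. The triple bond C4-C6 is a double bond on the right. The varied group sits on C6 on both sides, directly on an atom whose bonds change: on the left on an alkyne carbon, on the right on a ring carbon double-bonded to C4 and singly bonded to C5.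

Right-hand side less left-hand side, taken between the separate, relaxed molecules of the two sides: that is either member's reaction energy; gas phase and electronic energy are common to the four reaction energies; lower means further towards the negative; at 1.0 kcal/mol or less apart, two reaction energies are too close to call; the same structures, those optimised at B3LYP-D3(BJ)/def2-SVP, are used at both levels.

For the reaction energy at B3LYP-D3(BJ)/def2-SVP the calculation returns -45.6 kcal/mol for the trifluoromethyl member and -42.3 kcal/mol for the methylthio member, so that the trifluoromethyl member lies 3.3 kcal/mol lower.

At ωB97M-V/def2-TZVP, -47.1 kcal/mol is computed as the reaction energy of the trifluoromethyl member, -43.6 kcal/mol as that of the methylthio member: the trifluoromethyl member is lower in reaction energy by 3.5 kcal/mol.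

The difference, the methylthio member's reaction energy less the trifluoromethyl member's, is what a formal exchange would cost or give: the methylthio member's reaction forwards together with the trifluoromethyl member's backwards.

On going from B3LYP-D3(BJ)/def2-SVP to ωB97M-V/def2-TZVP the reaction energy of the trifluoromethyl member shifts by -1.5 kcal/mol, the one of the methylthio member by -1.3 kcal/mol; with its sign, the difference is +3.3 kcal/mol before and +3.5 kcal/mol after the change, 0.2 kcal/mol apart.

For this class the count runs over 533 pairs, which draw on 315 reactions: 0.4 kcal/mol is the median size of a difference's change, 1.9 kcal/mol that of a reaction energy's shift; in eight pairs out of ten the change is 0.9 kcal/mol or less; for the 414 pairs that can be ranked at B3LYP-D3(BJ)/def2-SVP, the ranking at ωB97M-V/def2-TZVP is the same in 391, reversed in none and too close to call in 23; this pair was itself counted.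

If the pair is a new one of this class, the difference at ωB97M-V/def2-TZVP can be put equal to the one at B3LYP-D3(BJ)/def2-SVP, a rule that is off by 0.9 kcal/mol or less eight times out of ten; the ranking is kept in 391 of 414 ranked pairs; the 0.4 kcal/mol of a difference compares with 1.9 kcal/mol for a reaction energy on its own: at least double; the counts compare one setting with the other and give no verdict on either level.

Held against that rule, this pair's difference changes by 0.2 kcal/mol, within the rule's 0.9 kcal/mol; and the trifluoromethyl member keeps the lower reaction energy from B3LYP-D3(BJ)/def2-SVP to ωB97M-V/def2-TZVP.

How often such an estimate holds was counted on some computed cases of the class; for further cases it may hold less often.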